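Which bonds have to be made and which broken, and between which labelled atoms, in `[CH:9]#[N+:4][CH2-:6].CN(C)C(=O)C[C:2]#[CH:7]>>CN(C)C(=O)C[C:2]1=[CH:7][CH:9]=[N:4][CH2:6]1`?

As drawn, from left to right, this step is a 1,3-dipolar cycloaddition of a nitrile ylide to an alkyne.

Two bonds form: C9-C7 and C6-C2. No bond is drawn as breaking.

What sits at the reacting atoms of the nitrile ylide `[CH:9]#[N+:4][CH2-:6]`? C9 bears one hydrogen and a triple bond to N4, which carries the formal positive charge. C6 is a methylene end and carries the formal negative charge.

And in the alkyne `CN(C)C(=O)C[C:2]#[CH:7]`? The triple bond C7-C2 stands at the end of the chain. C7 bears one hydrogen. C2 bears a methylene group, which links it to the carbonyl carbon of the dimethylamide group.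

What does the product look like? In `CN(C)C(=O)C[C:2]1=[CH:7][CH:9]=[N:4][CH2:6]1`, a five-membered ring holds C2, C7, C9, N4 and C6, and no atom carries a formal charge. C7-C2 is drawn as a double bond there, and the carbon-nitrogen triple bond of the ylide is drawn as a double bond too.

A barrier is counted from the separated molecules; the level is B3LYP-D3(BJ)/def2-SVP throughout, and the kind of energy is electronic; a solvent model enters by single points alone, on the geometries optimised in the gas phase.

The barrier of this step is 4.7 kcal/mol in the gas phase, 8.2 kcal/mol in a conductor-like polarizable continuum model of acetonitrile: the change of medium shifts the barrier by +3.5 kcal/mol.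

Looking at all 305 counted steps of this class, the barrier shifts by a median of +1.8 kcal/mol, in eight of ten steps by +1.1 kcal/mol to +2.6 kcal/mol; this step, itself counted, lies above that span.

Turning to a further step of this class, add 1.8 kcal/mol to its barrier in the gas phase to estimate the one in the conductor-like model of acetonitrile; that estimate has a margin of 0.8 kcal/mol (so far does the span reach from its median); the margin takes up the spread of the shift: how near a continuum model comes to a real solvent is another matter.

Taking this step as the case, 4.7 kcal/mol plus 1.8 kcal/mol is 6.5 kcal/mol; the calculation in the conductor-like model of acetonitrile gives 8.2 kcal/mol, and that leaves 1.7 kcal/mol, outside the margin; without the 1.8 kcal/mol of the rule the gap is 3.5 kcal/mol.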